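Which bonds have to be made and which broken is read from the labels of `Clc1ccccc1[CH2:6][C:9]Cl>>Clc1ccccc1/[CH:6]=[CH:9]/Cl`. As drawn, from left to right, this step is a 1,2-shift of hydrogen in a singlet carbene. H6-C9 forms and H6-C6 breaks: H6 passes from C6 to its neighbour C9. The reactant is a chlorocarbene on a two-carbon side chain of a chlorinated benzene ring. Its carbene carbon, C9, has two bonds to other atoms, one to C6 and one to chlorine, and carries no hydrogen. C6 is a methylene carbon: it bears H6, a second hydrogen without a label and the aryl ring, and a single bond joins it to C9. The ring is a benzene ring with a chlorine atom on the carbon next to the one that holds the side chain. The product is a chloroalkene. In it, C9 bears chlorine and the former H6, while C6 bears the aryl ring and its remaining hydrogen. C6-C9 rises to a double bond. Across that double bond, the drawing sets the chlorine and the aryl ring on opposite sides, in the trans arrangement. Only the level of the energy changes: the geometries are those of B3LYP-D3(BJ)/def2-SVP; each reaction energy is taken between the reactant and the product, each at its lowest located minimum; the comparison is of electronic energies in the gas phase. This step's reaction energy is -62.5 kcal/mol at B3LYP-D3(BJ)/def2-SVP and -58.5 kcal/mol at ωB97M-V/def2-TZVP: a shift of +4.0 kcal/mol. Among the 117 steps counted for this class, the same change of level shifts the reaction energy by +3.7 kcal/mol in the median, by +2.6 kcal/mol to +5.4 kcal/mol in eight of ten; among those counted, this step lies inside that span. With a further step of this class in hand, its reaction energy at B3LYP-D3(BJ)/def2-SVP plus 3.7 kcal/mol stands for the one at ωB97M-V/def2-TZVP, give or take 1.7 kcal/mol, as far as that span reaches from the median; the margin tells how well the one level can stand in for the other in this class, not how accurate either is. For this step the rule yields -62.5 kcal/mol plus 3.7 kcal/mol, that is -58.8 kcal/mol, against -58.5 kcal/mol at ωB97M-V/def2-TZVP; 0.3 kcal/mol apart, inside the margin.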